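Look at the two structures the way the forecaster did, with nothing else in hand. The forecaster thought at once of a dipole adding across a triple bond. It reasoned that the ring would close in a single event, with both new bonds made in it. Let me fix the names before we go on: partner A is `[CH:5]#[N+:1][NH-:2]`, which bears N1, N2 and C5, and partner B is `[CH:6]#[C:4][Si](C)(C)C`, which bears C4 and C6. The whole change is `[CH:5]#[N+:1][NH-:2].C[Si](C)(C)[C:4]#[CH:6]>>C[Si](C)(C)[c:4]1[cH:5][n:1][nH:2][cH:6]1`. What can you read off the drawing yourself? C5 and N2 are the two ends of the three-atom chain of partner A, with N1 between them. C4 carries the trimethylsilyl group, and C6 carries only a hydrogen. C5-C4 forms and N2-C6 forms, so a ring of five atoms closes, and that ring is the product `C[Si](C)(C)c1cn[nH]c1`.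

Now the forecaster's reasoning on the two new bonds. The forecaster judged C5 to be the nucleophilic end of the dipole and N2 the electrophilic end. It reasoned, probably mistakenly, that the silyl group would make C4 the electrophilic carbon of the alkyne, and that C6 would be the nucleophilic one; in a silyl alkyne the carbon that bears silicon is usually the more nucleophilic. From this pairing it expected the carbon-carbon contact to be the stronger one at the saddle point. The carbon-carbon distance should then be the shorter of the two, and the nitrogen-carbon distance was expected to stay longer.

How high did it place the barrier? The forecaster assumed an alkyne of rather low reactivity and reasoned from the range it thought typical of such ring closures. It thought that the silyl group would not change the barrier much. And where on the path? The forecaster reasoned that the reaction should release a great deal of energy, since the product ring was expected to be especially stable. It concluded that the transition state should come early, with both forming bonds still long.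

That is the forecast; now turn to the calculation, starting with geometry. At the saddle point the reacting atoms form a ring of five atoms. The optimised structure has C5-C4 at 2.39 Å at the transition state. On this carbon-carbon distance, the forecast of 2.20 Å for C5-C4 is 0.19 Å shorter than the calculated value. What about the other contact? There the same structure shows N2-C6 at 2.33 Å. The forecast of 2.60 Å for N2-C6 is 0.27 Å longer than the calculated value. The guess that the carbon-carbon distance would be the shorter of the two did not hold. For scale, the finished ring has C5-C4 at 1.43 Å at the product end of the path and N2-C6 at 1.36 Å.

Distances are one gauge of a bond; you can also ask how much bonding is already there. A word on definitions: bond orders are Wiberg bond orders in the IAO basis and charges are IAO charges, at B3LYP-D3(BJ)/def2-SVP. By that gauge, the bond order of C5-C4 at the transition state, 0.23, and that of N2-C6, 0.23, are about the same. The bonds that were already present have begun to respond too: the analysis finds a C4-C6 bond order of 2.64 at the transition state and a C5-N1 bond order of 2.14. How much charge has passed between the two molecules? In the computed charges, partner A has given up 0.04 e of charge at the transition state.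

How far along is all this? Set against the whole change, the two forming bonds have made 17% of their change in bond order on average at the transition state. As for the course of the path, the path runs in one stage. Where the saddle point lies: the blind forecast that the transition state would be early holds: this is an early transition state.

Energies come last, and you need the convention once: what follows is free energy (harmonic, 1 atm) at ωB97M-V/def2-TZVP on geometries from B3LYP-D3(BJ)/def2-SVP in the gas phase wherever nothing else is named, with each barrier counted from the complex of the two partners. The two ends of the path are separated by a reaction energy in free energy (harmonic, 1 atm) between the minima at the two ends of the path at ωB97M-V/def2-TZVP//B3LYP-D3(BJ)/def2-SVP in the gas phase that comes to -91.7 kcal/mol. How high is the climb from the complex? The calculation gives a barrier in free energy (harmonic, 1 atm) above the complex of the two partners at ωB97M-V/def2-TZVP//B3LYP-D3(BJ)/def2-SVP in the gas phase that comes to 14.6 kcal/mol. For that height, the blind forecast of 16.0 kcal/mol for the barrier in free energy (harmonic, 1 atm) above the complex of the two partners at ωB97M-V/def2-TZVP//B3LYP-D3(BJ)/def2-SVP in the gas phase lies 1.4 kcal/mol over the calculated value and counts as a hit.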